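In `C[CH:3](C)[C:2](=O)[C:9](C)(C)[CH:1]=O>>C[C:9](C)=[C:2]=O.C[CH:3](C)[CH:1]=O`, which bonds have to be made and broken, and how high is the barrier of this step?

C3-C1 has to be made, and C9-C1 and C3-C2 have to be broken. What is called its class here: steps of two public data sets, computed anew, whose bonds form, break and change in order between the same elements and in the same pattern as this one's.

Let us start with the one reactant, a keto aldehyde with no ring as drawn. C2 is its ketone carbon: it is doubly bonded to oxygen and singly bonded to two carbons, C3 and C9. C3 is a methine carbon. It bears one hydrogen and two methyl groups, and with them it forms an isopropyl group on the ketone. C9 is a quaternary carbon. It bears two methyl groups and is bonded to both carbonyl carbons, C2 and C1. C1 is the aldehyde carbon, with its own oxygen and one hydrogen, and C9 is its one carbon neighbour. None of the reacting atoms carries a formal charge.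

Now the changes. C9-C1 breaks, and C3-C2 breaks in the same step. Each hydrogen stays on its carbon as drawn: the one on C3 stays on C3, and the one on C1 stays on C1. Both oxygens also stay on their carbons. At the saddle point the reacting atoms C1, C2, C3 and C9 form a ring of four atoms.

C3-C1 is the new bond: C1 now bears C3, and that molecule is isobutyraldehyde. C9-C2 rises to a double bond: C2 now has C9 as its one carbon neighbour, and that molecule is dimethylketene.

Both barriers are electronic energies in the gas phase, counted from the minimum at the reactant end of the path, on geometries from B3LYP-D3(BJ)/def2-SVP.

Between M06-2X/def2-TZVP and ωB97M-V/def2-TZVP this step's barrier moves by +0.9 kcal/mol: from 85.4 kcal/mol to 86.3 kcal/mol.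

For that change the class's median is +0.6 kcal/mol over 413 steps computed alike; eight of ten lie between -0.9 kcal/mol and +1.7 kcal/mol; this step lies inside that span.

The barrier at M06-2X/def2-TZVP with the class's median added came within 1.5 kcal/mol of the barrier at ωB97M-V/def2-TZVP in eight of ten or more of these steps: allow for as much on a next step of the class.

For this step too the sum came within the allowance: 86.0 kcal/mol, 0.3 kcal/mol from its barrier at ωB97M-V/def2-TZVP; taken as it is, the barrier at M06-2X/def2-TZVP misses that at ωB97M-V/def2-TZVP by 0.9 kcal/mol; this step is one of the 413 steps counted.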